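How much of the new ring exists by the time this pair of molecules reaches its saddle point? The step is drawn as `C[N-:3][N+:1]#[C:9]c1ccccc1F.CN(C)[C:8]#[N:5]>>CN(C)[c:8]1[n:3](C)[n:1][c:9](-c2ccccc2F)[n:5]1`. The step drawn here, read from left to right, is a 1,3-dipolar cycloaddition of a nitrile imine to a cyano group. Partner A is `C[N-:3][N+:1]#[C:9]c1ccccc1F`, which bears N1, N3 and C9, and partner B is `CN(C)[C:8]#[N:5]`, which bears N5 and C8.

Partner A carries a methyl group on N3 and an ortho-fluorophenyl ring on C9, with N1 between these two atoms. N3 has a formal negative charge and N1 a formal positive one. Partner B carries a dimethylamino group on C8. Two bonds form, C9-N5 and N3-C8. The product is drawn with a five-membered ring. In the reactants, C9-N1 and N5-C8 are drawn as triple bonds. What becomes of them while the new bonds grow, and how close have the reacting atoms come at the saddle point?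

In the calculation the saddle point has a single imaginary frequency of 300i cm-1, and the path runs in one stage. The optimised structure has lengths of 2.12 Å for C9-N5 and 2.40 Å for N3-C8 at the transition state. Against these stand a C9-N5 distance of 1.37 Å at the product end of the path and an N3-C8 distance of 1.37 Å. Distances alone leave the extent of bonding open, and for that measure the bond orders are of Wiberg's kind, in the IAO basis and the charges are IAO charges, at B3LYP-D3(BJ)/def2-SVP. Here the new contacts show a bond order of 0.26 for C9-N5 at the transition state and a bond order of 0.18 for N3-C8. The bonds drawn as triple show a bond order of 2.05 for C9-N1 and a bond order of 2.48 for N5-C8. The two forming bonds have made 18% of their change in bond order on average, and this is an early transition state.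

Energies come next: unless something else is named, an energy here is a free energy (harmonic, 1 M) at ωB97M-V/def2-TZVP on geometries from B3LYP-D3(BJ)/def2-SVP in the gas phase and a barrier is counted from the separated molecules. What does it cost to bend each partner into this shape? The electronic distortion energy of partner B at B3LYP-D3(BJ)/def2-SVP in the gas phase, 5.4 kcal/mol, is smaller than that of partner A, 13.2 kcal/mol. Opposite that cost stands an electronic interaction energy of -16.6 kcal/mol between the two distorted partners at the transition state at B3LYP-D3(BJ)/def2-SVP in the gas phase.

How high is the climb from the separated molecules? The calculation gives a 17.8 kcal/mol barrier at ωB97M-V/def2-TZVP//B3LYP-D3(BJ)/def2-SVP in the gas phase, in free energy (harmonic, 1 M), above the separated molecules. Where does the step end? The computed answer is a -72.2 kcal/mol reaction energy at ωB97M-V/def2-TZVP//B3LYP-D3(BJ)/def2-SVP in the gas phase, in free energy (harmonic, 1 M), between the separate, relaxed molecules of the two sides.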